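Question: what happens, bond by bond, in the step `CS(=O)(=O)[N:5]=[N+:4]=[N-:1].N#CC[CH:7]=[CH2:6]>>CS(=O)(=O)[N:5]1[N:4]=[N:1][C@@H:7](CC#N)[CH2:6]1`, and how high is its barrier?

Answer: two bonds have to form, N5-C6 and N1-C7, and no bond breaks outright. C6-C7 drops to a single bond and N5-N4 drops to a single bond, while N4-N1 is drawn as a double bond on both sides. The product holds a five-membered ring of three nitrogens and two carbons. The step drawn here, read from left to right, is a 1,3-dipolar cycloaddition of an azide to an alkene. Partner A is `CS(=O)(=O)[N:5]=[N+:4]=[N-:1]`, which bears N1, N4 and N5, and partner B is `[CH2:6]=[CH:7]CC#N`, which bears C6 and C7. In partner A the methylsulfonyl group sits on N5, the terminal nitrogen at the other end of the chain is N1, and N4 stands between them. In partner B, C6 is a methylene end and C7 carries the cyanomethyl group. The drawing pairs N5 with C6 and N1 with C7.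

The open questions are these. Do the new bonds close in a single event, or does an intermediate lie between them? How far have they come at the transition state? Which partner gives up electrons, and what does each pay for its change of shape?

Along the path the bonds change in one stage. For the two new bonds, along the path N1-C7 and N5-C6 change together. How long are they at the saddle point, where the reacting atoms form a ring of five? The optimised structure has lengths of 2.12 Å for N5-C6 and 2.19 Å for N1-C7 at the transition state. For scale, the path finishes with N5-C6 at 1.47 Å at the product end of the path and N1-C7 at 1.49 Å.

By bond order is meant the Wiberg bond order in the IAO basis, by charge the IAO charge, at B3LYP-D3(BJ)/def2-SVP. In those terms the transition state has N5-C6 with a bond order of 0.32 at the transition state and N1-C7 with a bond order of 0.34. Among the bonds already in place, the same structure has N5-N4 with a bond order of 1.41, C6-C7 with a bond order of 1.57 and N4-N1 with a bond order of 2.11. On average the two forming bonds stand at 34% of their change in bond order, and this is an early transition state.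

Which partner gives up electrons? Partner B has given up 0.09 e of charge at the transition state, and partner A has taken up 0.09 e of charge at the transition state.

Next comes the energy. Unless something else is named, an energy here is an enthalpy at ωB97M-V/def2-TZVP on geometries from B3LYP-D3(BJ)/def2-SVP in the gas phase and a barrier is counted from the separated molecules. What does it cost to bend each partner into its transition-state shape? The electronic distortion energy of partner B at B3LYP-D3(BJ)/def2-SVP in the gas phase, 6.7 kcal/mol, is smaller than that of partner A, 25.8 kcal/mol. The bent partners then meet with an electronic interaction energy of -22.0 kcal/mol between the two distorted partners at the transition state at B3LYP-D3(BJ)/def2-SVP in the gas phase.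

How high is the barrier? The calculation gives an 18.9 kcal/mol barrier in enthalpy above the separated molecules at ωB97M-V/def2-TZVP//B3LYP-D3(BJ)/def2-SVP in the gas phase. Where does the step end? It ends at the product with a reaction energy of -27.0 kcal/mol in enthalpy between the separate, relaxed molecules of the two sides at ωB97M-V/def2-TZVP//B3LYP-D3(BJ)/def2-SVP in the gas phase.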